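Start with the groups at the reacting atoms in this reaction: `C[Si](C)(C)[N:1]=[N+:5]=[N-:3].C[C:8](C=O)=[CH2:4]>>C[Si](C)(C)[N:1]1[N:5]=[N:3][CH2:4][C@:8]1(C)C=O`. As drawn, from left to right, this step is a 1,3-dipolar cycloaddition of an azide to an alkene. What sits on the azide? Its chain of three nitrogens runs N1, N5, N3, and N1 carries a trimethylsilyl group: one silicon atom with three methyl groups on it. N5, in the middle of the chain, bears a formal positive charge, and N3, at the open end, bears a formal negative charge and has no substituent. N1-N5 and N5-N3 are both drawn as double bonds. And the alkene? C4 is a methylene end, with two hydrogens and nothing else. C8 carries two groups, a methyl group and a formyl group, so the carbon-oxygen double bond of the aldehyde stands right next to the reacting double bond. Which atom of one molecule meets which atom of the other? The labels say it: the substituted nitrogen N1 joins the substituted carbon C8, and the open end N3 joins the methylene end C4. So N1-C8 forms and N3-C4 forms: two new bonds, one at each end of the azide chain. N1-N5 drops to a single bond, and C8-C4 drops to a single bond. N5-N3 is drawn as a double bond on both sides of the arrow. What stands apart from all this? The silicon-nitrogen bond, the methyl groups and the formyl group appear in the product as they appear in the reactants. The product holds a new ring of five atoms: N1, N5, N3, C4 and C8, with all formal charges gone. N1 now bears the silyl group, N5 and C8; C8 is a stereocentre with its methyl and formyl groups, N1 and C4 around it; C4 is now a methylene group between C8 and N3. Counted from the separated molecules; in this class two molecules meet at the saddle point; all at B3LYP-D3(BJ)/def2-SVP, geometries and harmonic frequencies too, as ideal gases at 298.15 K and 1 atm each. Added here are the changes in zero-point energy and thermal enthalpy and the entropy term, which is minus the temperature times the change in entropy. 13.0 kcal/mol in electronic energy, 28.3 kcal/mol in free energy: a correction of +15.3 kcal/mol. Two molecules become one unit at the saddle point, so free motion turns into vibration: the entropy term alone comes to +14.7 kcal/mol. In the 470 reactions counted for this class the median correction is +13.9 kcal/mol, four in five from +12.9 kcal/mol to +15.1 kcal/mol; here it lies over that range. Adding 13.9 kcal/mol to the electronic barrier of each of these reactions gave the one in free energy to within 1.2 kcal/mol in at least four cases in five: the margin to keep. 13.0 kcal/mol plus 13.9 kcal/mol makes 26.9 kcal/mol; computed: 28.3 kcal/mol; the gap, 1.4 kcal/mol, lies outside the margin. On the same geometries the more reliable ωB97M-V/def2-TZVP gives this step an electronic barrier of 20.0 kcal/mol.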